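`c1ccc([C:7]#[N+:1][S-:2])cc1.C1COC(C[C:4]#[CH:9])O1`

The bonds to make are C7-C4 and S2-C9, read from `c1ccc([C:7]#[N+:1][S-:2])cc1.C1COC(C[C:4]#[CH:9])O1>>c1ccc(-[c:7]2[n:1][s:2][cH:9][c:4]2CC2OCCO2)cc1`. As drawn, from left to right, this step is a 1,3-dipolar cycloaddition of a nitrile sulfide to an alkyne. No atom leaves its partner anywhere in the drawing. The nitrile sulfide carries a phenyl ring on C7, and its chain runs from C7 by a triple bond to N1 and on to S2. Formal charges stand on the two heteroatoms: plus on N1, minus on S2. The alkyne has its triple bond between C4 and C9. C9 is the terminal carbon and bears one hydrogen. C4 is the internal carbon and bears a methylene group, and that methylene is bonded to the carbon lying between the two oxygens of a saturated five-membered ring, whose other two members are carbons. C7-C4 links the nitrile carbon to the internal alkyne carbon, and S2-C9 links the sulfur to the terminal alkyne carbon. The product is an isothiazole, a five-membered ring that runs C7, N1, S2, C9, C4 and back to C7. Neither formal charge stands in the drawing of the product. C7-N1 and C4-C9, each drawn triple in its reactant, are drawn as ring bonds of the isothiazole. Nothing was optimised in a solvent model: the gas-phase geometries are kept, and the energy in such a model is computed on them as they are; a barrier is counted from the separated molecules; the level is B3LYP-D3(BJ)/def2-SVP throughout, and the kind of energy is electronic. From the gas phase to a conductor-like polarizable continuum model of acetonitrile this step's barrier goes from 6.0 kcal/mol to 10.3 kcal/mol: a change of +4.3 kcal/mol. With 413 steps of this class counted, eight of ten shifts lie from +1.9 kcal/mol to +3.8 kcal/mol, around a median of +2.5 kcal/mol; this step belongs to those counted and lies above that span. As for a further step of this class, the barrier in the conductor-like model of acetonitrile is estimated as the one in the gas phase plus 2.5 kcal/mol, plus or minus 1.3 kcal/mol, the farthest that the span runs from its median; the margin speaks of the shift alone and leaves open whether the continuum model is right; the margin of this class is larger than half of its median shift (1.3 kcal/mol against 2.5 kcal/mol): in eight of ten counted steps the barrier shifts the same way, by +1.9 kcal/mol at one end and +3.8 kcal/mol at the other. Taking this step as the case, 6.0 kcal/mol plus 2.5 kcal/mol is 8.5 kcal/mol, beside 10.3 kcal/mol computed in the conductor-like model of acetonitrile; the two lie 1.8 kcal/mol apart, outside the margin; with nothing added the gap would be 4.3 kcal/mol.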